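`Clc1cccc([C:8](c2cccc(Cl)c2)=[O+:2][O-:3])c1.[OH2:6]`

Two chlorophenyl rings sit on C8, and each ring carries its chlorine meta to the ring carbon bonded to C8. The step as drawn is `Clc1cccc([C:8](c2cccc(Cl)c2)=[O+:2][O-:3])c1.[OH2:6]>>Clc1cccc([C:8](c2cccc(Cl)c2)([O:2][OH:3])[OH:6])c1`. The step drawn here, read from left to right, is an addition of the O-H bond of a single water or alcohol molecule across a carbonyl oxide, computed in the gas phase. On the left stand two molecules. One is the carbonyl oxide: C8 has three neighbours, namely the two ring carbons and O2, and it is joined to O2 by a double bond. O2 bears a formal positive charge and has O3 as its other neighbour. O3 is the terminal atom of this chain and bears a formal negative charge, which leaves the molecule neutral overall. The other molecule is water, in which O6 holds H6 and one further hydrogen. On the right stands one neutral molecule, and neither O2 nor O3 bears a formal charge there. C8 has four neighbours in it: the two ring carbons, O2 and O6. The new bond C8-O6 joins the water oxygen to the carbon of the carbonyl oxide. O6 keeps one hydrogen, so it stands on C8 as a hydroxy group. H6 passes from O6 to O3: the O6-H6 bond breaks and the new bond O3-H6 forms at the terminal oxygen. O3 now ends a hydroperoxy group, in which O2 links C8 to O3. The C8-O2 bond drops to a single bond. The comparison is of electronic energies in the gas phase; reaction energies are differences between the separate, relaxed molecules of the two sides; the geometries come from B3LYP-D3(BJ)/def2-SVP and stay the same at both levels. For this step the calculation gives a reaction energy of -41.6 kcal/mol at B3LYP-D3(BJ)/def2-SVP and of -32.5 kcal/mol at B3LYP-D3(BJ)/def2-TZVP: a shift of +9.1 kcal/mol. In this class, with 95 steps counted, the median shift is +8.8 kcal/mol, with eight of ten between +6.6 kcal/mol and +10.3 kcal/mol; this step, one of those counted, lies inside that span. Given a further step of the class, its reaction energy at B3LYP-D3(BJ)/def2-SVP plus 8.8 kcal/mol stands for the one at B3LYP-D3(BJ)/def2-TZVP, give or take 2.2 kcal/mol, that span's farthest reach from its median; what the margin covers is the shift's spread among the counted steps, not the error of either level. Worked on this step, -41.6 kcal/mol plus 8.8 kcal/mol makes -32.8 kcal/mol; the calculation at B3LYP-D3(BJ)/def2-TZVP has -32.5 kcal/mol; the two values lie 0.3 kcal/mol apart, inside the margin. This step's reaction energy is better taken from ωB97M-V/def2-TZVP, which on the same geometries gives -43.9 kcal/mol.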